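Start with the drawn structures, before any energy. The ring of `NC(=O)[c:7]1nc[cH:9][n:4][n:8]1` has six members, three of them nitrogen. C7 carries the carboxamide group and has N8 as one ring neighbour and a further ring nitrogen as the other. C9 carries a hydrogen and is bonded to N4, and N4 is bonded to N8. Now look at `[CH:6]#[C:1]Cc1ccccc1F`, a terminal alkyne. C6 carries a hydrogen, while C1 carries a methylene group that links it to a phenyl ring with a fluorine ortho to that methylene.

Here is the whole step: `NC(=O)[c:7]1nc[cH:9][n:4][n:8]1.Fc1ccccc1C[C:1]#[CH:6]>>NC(=O)[c:7]1nc[cH:9][c:1](Cc2ccccc2F)[cH:6]1.[N:4]#[N:8]`. What must change? C7-C6 forms, C9-C1 forms, C7-N8 breaks and N4-C9 breaks. The atoms N4 and N8 leave as dinitrogen. The ring of the product has six members, one of them nitrogen.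

The step drawn here, read from left to right, is a Diels-Alder reaction of a triazine or pyridazine with an alkyne in which dinitrogen leaves in the same kinetic step. From the saddle point the path followed at this level leads down to the aromatic ring and dinitrogen and passes the bicyclic adduct's geometry without stopping at a minimum.

So how high is the saddle point on this path? And which number do you quote, given that one saddle point can carry several correct ones? Settle the convention: unless something else is named, an energy here is an electronic energy at ωB97M-V/def2-TZVP on geometries from B3LYP-D3(BJ)/def2-SVP in the gas phase and a barrier is counted from the complex of the two partners. On that footing, the step has a barrier of 26.3 kcal/mol above the complex of the two partners, in electronic energy at ωB97M-V/def2-TZVP//B3LYP-D3(BJ)/def2-SVP in the gas phase.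

Now walk up the ladder of energy kinds. The next rung is a barrier of 26.6 kcal/mol above the complex of the two partners, in electronic energy with zero-point energy at ωB97M-V/def2-TZVP//B3LYP-D3(BJ)/def2-SVP in the gas phase. Then comes a barrier of 25.5 kcal/mol above the complex of the two partners, in enthalpy at ωB97M-V/def2-TZVP//B3LYP-D3(BJ)/def2-SVP in the gas phase.

What do you mean by a free energy of activation? It is the gap between the saddle point and the minimum you count from, with the thermal motion of the molecules at a given temperature counted in. The calculation places here a barrier of 28.5 kcal/mol above the complex of the two partners, in free energy (harmonic, 1 atm) at ωB97M-V/def2-TZVP//B3LYP-D3(BJ)/def2-SVP in the gas phase. And the low modes? Their treatment gives a barrier of 27.9 kcal/mol above the complex of the two partners, in free energy (low modes after Grimme, 1 atm) at ωB97M-V/def2-TZVP//B3LYP-D3(BJ)/def2-SVP in the gas phase. Change the standard state, and the harmonic treatment stands at a barrier of 28.5 kcal/mol above the complex of the two partners, in free energy (harmonic, 1 M) at ωB97M-V/def2-TZVP//B3LYP-D3(BJ)/def2-SVP in the gas phase. The last rung is a barrier of 27.9 kcal/mol above the complex of the two partners, in free energy (low modes after Grimme, 1 M) at ωB97M-V/def2-TZVP//B3LYP-D3(BJ)/def2-SVP in the gas phase.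

What happens if you keep the geometries and change the level? On the geometries optimised at B3LYP-D3(BJ)/def2-SVP, the saddle point's and those of the minima on both sides, the barrier in electronic energy above the complex of the two partners in the gas phase comes to 25.5 kcal/mol at B3LYP-D3(BJ)/def2-SVP, 26.1 kcal/mol at B3LYP-D3(BJ)/def2-TZVP, 24.8 kcal/mol at M06-2X/6-31G(d), 28.3 kcal/mol at ωB97X-D/def2-SVP and 26.3 kcal/mol at ωB97M-V/def2-TZVP. Take each change in turn. First, in electronic energy in the gas phase, the change from B3LYP-D3(BJ)/def2-SVP to B3LYP-D3(BJ)/def2-TZVP//B3LYP-D3(BJ)/def2-SVP moves the barrier, counted from the complex of the two partners, by 0.6 kcal/mol: the two values count as about the same. Second, in electronic energy in the gas phase, the change from B3LYP-D3(BJ)/def2-SVP to M06-2X/6-31G(d)//B3LYP-D3(BJ)/def2-SVP moves the barrier, counted from the complex of the two partners, by 0.7 kcal/mol: the two values count as about the same. Third, in electronic energy in the gas phase, the change from B3LYP-D3(BJ)/def2-SVP to ωB97X-D/def2-SVP//B3LYP-D3(BJ)/def2-SVP raises the barrier, counted from the complex of the two partners, by 2.8 kcal/mol.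

And where does the step lead? The path has a reaction energy of -99.5 kcal/mol between the minima at the two ends of the path, in electronic energy at B3LYP-D3(BJ)/def2-SVP in the gas phase. It also has a reaction energy of -103.1 kcal/mol between the minima at the two ends of the path, in electronic energy at ωB97M-V/def2-TZVP//B3LYP-D3(BJ)/def2-SVP in the gas phase.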